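Begin with what the forecaster could see: the two structures, the list of bonds that change, the level, the medium and the question put to it. It could see no number from the calculation, neither an energy nor a distance. You start from the same place, so look at the reaction as drawn: `C[N:5](C)[CH:7]1C[CH2:9][CH:3]1N>>C[N:5](C)[CH:3](N)[CH:7]1C[CH2:9]1`.

Read the left side. The ring has four carbons: C3, C7, C9 and one unlabelled methylene. C3 and C7 are neighbours. C3 carries the primary amino group, and C7 carries the dimethylamino group through N5. What happens to the ring? C3-C9 breaks and C7-C9 forms, so the four-membered ring closes down to a three-membered ring of C7, C9 and the methylene. C3 ends up outside that ring, attached to C7. And the nitrogen? C7-N5 breaks and C3-N5 forms, so C3 carries both nitrogens on the right side. That makes two bonds that form and two that break, with no atom gained or lost.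

What would you make of that with no computer at hand? The forecaster reasoned that no ion or radical would be made. It pictured N5 bridging between C7 and C3. It reasoned that the breaking bonds would receive scant compensation until the new ones were well formed. It also thought that the lone pair of the amino group on C3 would lower the barrier somewhat. The forecaster expected N5 to sit roughly symmetrically between its two carbons. Both carbon-nitrogen distances should stretch beyond a normal single bond. The forming C3-N5 should be slightly longer than the breaking C7-N5. The forecaster concluded that the transition state should lie near the middle of the path because bond making and breaking would be balanced.

Now to the calculation. The level is ωB97M-V/def2-TZVP//B3LYP-D3(BJ)/def2-SVP in the gas phase and the energies are given in electronic energy, unless something else is named; a barrier is counted from the minimum at the reactant end of the path. How high is the climb? The barrier in electronic energy above the minimum at the reactant end of the path in the gas phase, always with the saddle point and the minima on both sides as optimised at B3LYP-D3(BJ)/def2-SVP, comes to 85.9 kcal/mol at B3LYP-D3(BJ)/def2-SVP, 93.6 kcal/mol at M06-2X/def2-TZVP and 94.8 kcal/mol at ωB97M-V/def2-TZVP. The blind forecast of 56.0 kcal/mol for the barrier in electronic energy above the minimum at the reactant end of the path at ωB97M-V/def2-TZVP//B3LYP-D3(BJ)/def2-SVP in the gas phase was 38.8 kcal/mol too low. For the step as a whole, the calculation arrives at a -3.0 kcal/mol reaction energy in electronic energy between the minima at the two ends of the path at ωB97M-V/def2-TZVP//B3LYP-D3(BJ)/def2-SVP in the gas phase.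

Next, the geometry. Take N5 and the carbon it leaves: the optimised structures have C7-N5 measuring 1.44 Å at the reactant end of the path and C7-N5 measuring 1.86 Å at the transition state. The forecast of 2.00 Å for C7-N5 was 0.14 Å too long, which counts as a hit. Turn to the carbon that receives N5, where the saddle point has C3-N5 measuring 2.13 Å, on the way to C3-N5 measuring 1.48 Å at the product end of the path. The blind forecast of 2.10 Å for C3-N5 at the transition state was 0.03 Å too short, which counts as a hit.

What of the carbon frame? The old ring bond has C3-C9 measuring 1.56 Å at the reactant end of the path and C3-C9 measuring 2.66 Å at the transition state. The new ring closes with C7-C9 measuring 2.08 Å and C7-C9 measuring 1.50 Å at the product end of the path. What motion carries the atoms across? The saddle point carries a single imaginary frequency of 710i cm-1. Of the stretching of the four forming and breaking bonds in the imaginary mode, C7-N5 makes up 48%, and of the stretching of the four forming and breaking bonds in the imaginary mode, C7-C9 makes up 39%.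

How far has each bond come? Bond orders are Wiberg bond orders in the IAO basis and charges are IAO charges, at B3LYP-D3(BJ)/def2-SVP. Start with the pair that breaks and the pair that forms: the bond order of C3-C9 at the transition state, 0.15, is smaller than that of C7-N5, 0.46, and the bond order of C7-C9 at the transition state, 0.33, and that of C3-N5, 0.30, are about the same. Look at the charges too. On the ring carbon, the calculation places a charge of -0.27 e on C9 at the reactant end of the path and a charge of -0.52 e on C9 at the transition state. For the nitrogen, compare a charge of -0.23 e on N5 at the reactant end of the path with a charge of -0.34 e on N5 at the transition state.

Now put the bonds on one scale. Among the breaking bonds, C3-C9 has covered 85% of the way to its product bond order, while C7-N5 has covered 57% of the way to its product bond order. Among the forming bonds, C7-C9 has covered 33% of the way to its product bond order, and C3-N5 has covered 30% of the way to its product bond order. Bond breaking thus runs ahead of bond making, whereas the forecaster had expected the two to be balanced. As for the course of the step, the path has a single stage. In sequence, along the path C3-C9 changes before C3-N5, and along the path C3-N5 lags behind C7-N5. On average the four forming and breaking bonds stand at 51% of their change in bond order at the transition state. The blind forecast that the transition state would be central holds: the transition state is central.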